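How high is the barrier of this step, and how far does the number differ from one level of theory to the next?

Let us read the drawing before we touch any number: `CCOc1cccc[c:6]1[O:9]/[CH:7]=[N:3]/C>>CCOc1cccc[c:6]1[N:3](C)[CH:7]=[O:9]`. On the left, a benzene ring carries two oxygen substituents on neighbouring carbons. One is an ethoxy group, and the other is O9, attached to the ring at C6. O9 leads on to C7, which bears one hydrogen and is doubly bonded to N3, and N3 carries a methyl group. On the right, C6 holds N3, N3 keeps its methyl group and is joined to C7, and C7 is doubly bonded to O9. Reading across the arrow, C6-N3 forms and C6-O9 breaks, while O9-C7 rises to a double bond and C7-N3 drops to a single bond.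

As drawn, from left to right, this step is a Chapman rearrangement.

Now to your question, which really has three parts. How high does the saddle point stand above the reactant? What is the reaction energy between the two sides? And how far does each other level stand from the level of the geometries?

The saddle point and the minima on both sides were optimised at B3LYP-D3(BJ)/def2-SVP, and every other level here is a single point on those geometries. The level is B3LYP-D3(BJ)/def2-SVP in the gas phase and the energies are given in electronic energy, unless something else is named; a barrier is counted from the reactant at its lowest located minimum. For this step the calculation arrives at a barrier of 46.1 kcal/mol in electronic energy above the reactant at its lowest located minimum at B3LYP-D3(BJ)/def2-SVP in the gas phase. For the step as a whole, the result is a -22.5 kcal/mol reaction energy in electronic energy between the separate, relaxed molecules of the two sides at B3LYP-D3(BJ)/def2-SVP in the gas phase.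

Let us begin with the same functional on another basis set. That combination yields a barrier of 46.0 kcal/mol in electronic energy above the reactant at its lowest located minimum at B3LYP-D3(BJ)/6-31G(d)//B3LYP-D3(BJ)/def2-SVP in the gas phase. Its figure for the whole step is a -21.1 kcal/mol reaction energy in electronic energy between the separate, relaxed molecules of the two sides at B3LYP-D3(BJ)/6-31G(d)//B3LYP-D3(BJ)/def2-SVP in the gas phase. Set against B3LYP-D3(BJ)/def2-SVP, B3LYP-D3(BJ)/6-31G(d)//B3LYP-D3(BJ)/def2-SVP moves the barrier, counted from the reactant at its lowest located minimum, by 0.1 kcal/mol, which counts as about the same, both in electronic energy in the gas phase.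

Next comes another functional on the basis set of the geometries. Here the saddle point stands at a barrier of 45.6 kcal/mol in electronic energy above the reactant at its lowest located minimum at PBE0-D3(BJ)/def2-SVP//B3LYP-D3(BJ)/def2-SVP in the gas phase. The two sides are then set apart by a -23.9 kcal/mol reaction energy in electronic energy between the separate, relaxed molecules of the two sides at PBE0-D3(BJ)/def2-SVP//B3LYP-D3(BJ)/def2-SVP in the gas phase. Set against B3LYP-D3(BJ)/def2-SVP, PBE0-D3(BJ)/def2-SVP//B3LYP-D3(BJ)/def2-SVP moves the barrier, counted from the reactant at its lowest located minimum, by 0.5 kcal/mol, which counts as about the same, both in electronic energy in the gas phase.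

Keep that basis set once again and take a further functional. The single points give a barrier of 47.7 kcal/mol in electronic energy above the reactant at its lowest located minimum at ωB97X-D/def2-SVP//B3LYP-D3(BJ)/def2-SVP in the gas phase. For the whole step they give a -23.9 kcal/mol reaction energy in electronic energy between the separate, relaxed molecules of the two sides at ωB97X-D/def2-SVP//B3LYP-D3(BJ)/def2-SVP in the gas phase. Set against B3LYP-D3(BJ)/def2-SVP, ωB97X-D/def2-SVP//B3LYP-D3(BJ)/def2-SVP raises the barrier, counted from the reactant at its lowest located minimum, by 1.6 kcal/mol, both in electronic energy in the gas phase.

One combination remains, with both functional and basis set changed. The calculation there comes to a barrier of 50.6 kcal/mol in electronic energy above the reactant at its lowest located minimum at M06-2X/def2-TZVP//B3LYP-D3(BJ)/def2-SVP in the gas phase. Its value for the whole step is a -19.6 kcal/mol reaction energy in electronic energy between the separate, relaxed molecules of the two sides at M06-2X/def2-TZVP//B3LYP-D3(BJ)/def2-SVP in the gas phase. Set against B3LYP-D3(BJ)/def2-SVP, M06-2X/def2-TZVP//B3LYP-D3(BJ)/def2-SVP raises the barrier, counted from the reactant at its lowest located minimum, by 4.5 kcal/mol, both in electronic energy in the gas phase.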